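`FC(F)(F)/[CH:4]=[CH:5]/[CH:7]=[CH2:9].FC(F)[CH:3]=[O:8]`

Both reactions start from the same diene, `[CH2:9]=[CH:7]/[CH:5]=[CH:4]/C(F)(F)F`, in which the terminus C4 carries the trifluoromethyl group and the other terminus C9 is a methylene end. The partner is an aldehyde, and the group on its carbonyl carbon C3 is what differs: difluoromethyl in `O=CC(F)F`, 2-chlorophenyl in `O=Cc1ccccc1Cl`. For the difluoromethyl member the reaction is drawn as `FC(F)(F)/[CH:4]=[CH:5]/[CH:7]=[CH2:9].FC(F)[CH:3]=[O:8]>>FC(F)[C@H:3]1[CH2:9][CH:7]=[CH:5][C@@H:4](C(F)(F)F)[O:8]1`. Two bonds form, C9-C3 and C4-O8. As drawn, C3-O8, C4-C5 and C7-C9 each drop to a single bond and C7-C5 rises to a double bond. The group that changes thus stands directly on C3, an atom that gains a bond.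

The forecaster reasoned that the difluoromethyl group would pull density out of the carbon-oxygen double bond and make C3 very electrophilic toward C9. The forecaster assumed that this small, unconjugated group would lose nothing as C3 pyramidalized. The forecaster argued that the ring of the 2-chlorophenyl partner would be conjugated with the carbonyl and that part of this conjugation would be given up as C3 rehybridized. The forecaster thought that the chlorine would pull electrons through the ring too weakly to compensate. The forecaster concluded that the difluoromethyl member should have the lower barrier. The forecaster judged that the gap could be estimated from these same arguments.

What follows is electronic energy at ωB97M-V/def2-TZVP on geometries from B3LYP-D3(BJ)/def2-SVP in the gas phase, with each barrier counted from the separated molecules, wherever nothing else is named. The blind forecast that the difluoromethyl member would have the lower barrier holds: the barrier in electronic energy above the separated molecules at ωB97M-V/def2-TZVP//B3LYP-D3(BJ)/def2-SVP in the gas phase for the difluoromethyl member, 21.3 kcal/mol, is lower than that for the 2-chlorophenyl member, 24.2 kcal/mol. On the size of the gap, the blind forecast of 4.0 kcal/mol for the gap by which the difluoromethyl member would lie below the other, both barriers taken in electronic energy above the separated molecules at ωB97M-V/def2-TZVP//B3LYP-D3(BJ)/def2-SVP in the gas phase, came out 1.1 kcal/mol too large, which counts as a hit. Set side by side, the barrier in electronic energy above the separated molecules at ωB97M-V/def2-TZVP//B3LYP-D3(BJ)/def2-SVP in the gas phase of the difluoromethyl member lies 2.9 kcal/mol below that of the 2-chlorophenyl member.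

The reacting atoms at each transition state form a ring of six atoms, in an endo arrangement. By bond order is meant the Wiberg bond order in the IAO basis, by charge the IAO charge, at B3LYP-D3(BJ)/def2-SVP. The group stands on C3. The bond to ask about next is C9-C3, with C4-O8 as its partner. C9-C3 is further along than C4-O8 at the transition state of the difluoromethyl member, whereas at the transition state of the 2-chlorophenyl member, C9-C3 and C4-O8 are about equally far along. On how evenly the two bonds change, the synchronicity at the transition state of the 2-chlorophenyl member, 0.97, is larger than that at the transition state of the difluoromethyl member, 0.79. Taking the forming bonds as a pair, the mean share of their change in bond order that the two forming bonds have made at the transition state of the difluoromethyl member, 39%, is smaller than that at the transition state of the 2-chlorophenyl member, 45%. As for the position along the path, the transition state of the difluoromethyl member is early, and the transition state of the 2-chlorophenyl member is central. Turning to the reacting atoms themselves, the two members are about the same in the charge on C9, the charge on C4, the charge on C3 and the charge on O8, all at the transition state. At the product end of the step, the reaction energy in electronic energy between the separate, relaxed molecules of the two sides at ωB97M-V/def2-TZVP//B3LYP-D3(BJ)/def2-SVP in the gas phase for the difluoromethyl member, -33.5 kcal/mol, is lower than that for the 2-chlorophenyl member, -26.9 kcal/mol. The two members can be set side by side once more: the barrier in electronic energy above the separated molecules at B3LYP-D3(BJ)/def2-SVP in the gas phase for the 2-chlorophenyl member, 18.3 kcal/mol, is higher than that for the difluoromethyl member, 14.6 kcal/mol.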